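What can be read off the drawing alone? In the reactant `C/[CH:3]=[C:4](/C)[C@H:8](O)[CH:6]=O` the carbon C8 bears a hydroxyl group and the formyl carbon C6. C8 is also joined to C4, which bears a methyl group and is doubly bonded to C3. C3 bears a methyl group of its own and a hydrogen. In the product `C[C@@H:3]([CH:6]=O)/[C:4](C)=[CH:8]\O` the formyl group sits on C3, and the hydroxyl group stands on a double bond. So the list of changes is short. C8-C6 breaks. C6-C3 forms. C4-C3 drops to a single bond, and C8-C4 rises to a double bond. The reacting atoms C3, C4, C8 and C6 form a ring of four atoms at the transition state.

What would one expect without a computer? The forecaster reasoned that a single intramolecular shift with no other bond involved should pass over one saddle with no intermediate. It reasoned that the hydroxyl group on C8 would support positive character there as the formyl group departs, and that the carbonyl oxygen on C6 could take up negative character. The forecaster concluded that the breaking of the old bond should therefore run ahead of the making of the new one. It judged that reactant and product should be close in energy, so that the saddle point would sit midway. The forecaster expected a costly barrier for a migrating group that cannot stay bonded to both carbons at once, though it thought that the two oxygen functions would ease the cost.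

Before any of this can be tested, two conventions have to be known. On the bonds: by bond order is meant the Wiberg bond order in the IAO basis, by charge the IAO charge. On the energies: unless something else is named, an energy here is an electronic energy at B3LYP-D3(BJ)/def2-SVP in the gas phase, and a barrier is counted from the minimum at the reactant end of the path.

Where do the old and the new bond of the formyl carbon stand in the middle of the stretch? In the calculation, at 50% of the stretch of the path in which the bonds change the electronic energy at B3LYP-D3(BJ)/def2-SVP in the gas phase is 51.2 kcal/mol above the minimum at the reactant end of the path, with C6-C3 at 2.14 Å (bond order 0.35), C8-C6 at 2.06 Å (0.37). The next thing to know is where the top lies: the transition state comes at 51% of the stretch of the path in which the bonds change. On the position, then, the blind forecast that the transition state would be central holds: judged by how far the bond changes have come, the transition state is central.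

How does the formyl carbon sit between its two partners on the product side of the top? There, at 76% of the stretch of the path in which the bonds change the electronic energy at B3LYP-D3(BJ)/def2-SVP in the gas phase is 36.3 kcal/mol above the minimum at the reactant end of the path, with C6-C3 at 1.82 Å (bond order 0.72), C8-C6 at 2.33 Å (0.14).

Do the two bonds change one after the other? Two marks answer that: C8-C6 is half changed at 42% of the stretch of the path in which the bonds change, and C6-C3 is half changed at 60% of that stretch. The blind forecast that C8-C6 would change before C6-C3 along the path holds: along the path C6-C3 lags behind C8-C6.

Is there any halt on the way? As to the form of the path, the forecast that the path would run in one stage holds: the path runs in one stage.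

How high is the top? The path's own level yields a barrier of 51.3 kcal/mol in electronic energy above the minimum at the reactant end of the path at B3LYP-D3(BJ)/def2-SVP in the gas phase. A second level on the same geometries puts beside it a barrier of 54.9 kcal/mol in electronic energy above the minimum at the reactant end of the path at ωB97M-V/def2-TZVP//B3LYP-D3(BJ)/def2-SVP in the gas phase. Now the height: the blind forecast of 40.0 kcal/mol for the barrier in electronic energy above the minimum at the reactant end of the path at B3LYP-D3(BJ)/def2-SVP in the gas phase lies 11.3 kcal/mol under the calculated value.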